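`[Pd+:4]([c:2]1c2n(ccc1)cc(C(N[C@@H]1C3CCN(CC3)C1)=O)c2)(<-[P:6](C(C)(C)C)(C(C)(C)C)C(C)(C)C)<-[OH:1][B-:3](O)(O)[c:5]1ccc(F)cc1`

Around Pd4 sit an indolizine ring held through C2, a phosphine, and the oxygen O1 of a fluorophenyl boronate. The indolizine carries a carboxamide whose nitrogen is bonded to a quinuclidine cage, and B3 carries hydroxyl groups, one of them O1, together with the fluorophenyl ring through C5. The step, from the palladium boronate complex to the palladium diaryl complex, is `[Pd+:4]([c:2]1c2n(ccc1)cc(C(N[C@@H]1C3CCN(CC3)C1)=O)c2)(<-[P:6](C(C)(C)C)(C(C)(C)C)C(C)(C)C)<-[OH:1][B-:3](O)(O)[c:5]1ccc(F)cc1>>[Pd:4]([c:5]1ccc(cc1)F)(<-[OH:1][B:3](O)O)(<-[P:6](C(C)(C)C)(C(C)(C)C)C(C)(C)C)[c:2]1c2n(cc(C(N[C@H]3CN4CCC3CC4)=O)c2)ccc1`. The change drawn is a transmetalation from a bound boronate. At the start C5 is bound to B3 and already reaches the fourth site on Pd4. The phosphine is tri-tert-butylphosphine, bound through P6. OrbMol v2 (a neural network potential) supplied the structures and energies.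

The forecaster began from a cationic, electron-poor palladium carrying a single bulky phosphine, with the boronate already tied on through O1, and judged that no ligand had to leave and no large rotation was needed. The step looked like a simple slide of C5 from B3 to Pd4 through the four-membered ring of Pd4, O1, B3 and C5. The fluorine seemed to take only a little from the nucleophilicity of the aryl group, while the ring strain and the strong donor P6 facing the incoming carbon were still taken to impose a real barrier. A large driving force was foreseen, as the charge separation between cationic palladium and anionic boron collapsed, boron returned to a neutral trigonal form, and a strong metal-aryl bond replaced a weak contact. Against this the forecaster set the weaker neutral donor O1 and the placing of C5 opposite the strongly donating P6. An exothermic step pointed to an early-to-middle saddle point, with C5 already fairly near Pd4 and the C5-B3 bond clearly stretched.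

The bond Pd4-C5 is completed, and C5-B3 is lost. In the first minimum Pd4-C5 is 2.36 Å, at the saddle point 2.14 Å, in the second minimum 2.03 Å, and for the forming bond at the saddle point the guess stood at 2.13 Å, 0.01 Å too short. In the first minimum C5-B3 is 1.65 Å, at the transition state 1.99 Å, while the guess for the breaking bond at the saddle point, 1.88 Å, lay 0.11 Å too short. B3-O1 passes from 1.54 Å in the first minimum to 1.47 Å in the transition state and to 1.40 Å in the second minimum. The total of the angles between the oxygens at B3 reads 343° at the saddle, against 329° in the first minimum and 360° in the second minimum. Pd4-O1 goes from 2.15 Å in the first minimum to 2.20 Å at the saddle point, and Pd4-C2 is 1.96 Å in the first minimum, 1.97 Å at the saddle and 1.98 Å in the second minimum. The potential was built to copy ωB97M-V in def2-TZVPD. Around Pd4, C5 faces P6 and O1 faces C2 at the transition state, and the angle P6-Pd4-C5 moves from 174° at the saddle point to 179° in the second minimum.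

Barriers start from the starting minimum, as gas-phase electronic energy. The step requires a climb of 9.8 kcal/mol to the saddle point. The path was followed from one initial conformer. The guess for the barrier, 9.0 kcal/mol, lay 0.8 kcal/mol too low. The profile also contains a return barrier of 12.2 kcal/mol, and the step ends 2.4 kcal/mol below its start. The guess of -16.0 kcal/mol for end minus start proved 13.6 kcal/mol too low. No further arrangement of the groups round palladium was computed.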